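`[Pd:6]([Br:2])(<-[P:3](C1CCCCC1)(C1CCCCC1)c1c(cccc1)-c1c(cccc1OC)OC)[CH2:5][CH2:4]c1c(c(c(C)[nH]c1C)-c1ccccc1)=O`

Our organic partner is a pyridone ring with methyl groups on both sides of its nitrogen, a phenyl group beside the carbonyl, and, on the other side of that carbonyl, the arm C4-C5, which sits on Pd6 through C5. Here is the step on our board: `[Pd:6]([Br:2])(<-[P:3](C1CCCCC1)(C1CCCCC1)c1c(cccc1)-c1c(cccc1OC)OC)[CH2:5][CH2:4]c1c(c(c(C)[nH]c1C)-c1ccccc1)=O>>[PdH:6]<-1(<-[CH:4](c2c(c(c(C)[nH]c2C)-c2ccccc2)=O)=[CH2:5]1)([Br:2])<-[P:3](c1ccccc1-c1c(OC)cccc1OC)(C1CCCCC1)C1CCCCC1`

What happens here is the loss of a beta hydrogen from a palladium alkyl to the metal. We walk round the metal first and label what we find. The ligands on Pd6 at the start include a dimethoxybiphenylyl dicyclohexylphosphine and bromide. The drawing leaves it out, but at the start H4 and C4 are already held by Pd6, an agostic contact. As drawn, Pd6-H4 forms, and C4-H4 breaks; C4 joins Pd6 as part of the bound alkene. On Pd6, C5 lies opposite P3 at the start and the former H4 opposite Br2 at the end; rearranged forms were not computed. OrbMol v2 (a neural network potential) supplied both energies and geometries. Before we turn to that calculation, we set down a blind forecast.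

The forecaster saw the kind of step, the drawing and a short note on the start, and no number. It reasoned that the form before the step was already a side-on hold, with C4-H4 leaning into the open site on Pd6 and pre-stretched, leaving only a short slide of H4 onto the metal and pointing to a small barrier. It judged C5 opposite the phosphine a poor arrangement for a strongly donating alkyl, one that eased as C5 became the end of a side-on alkene, and it thought that H4 arriving opposite bromide, a weak opposing donor, suited a hydride well. It took the electron-rich pyridone ring to stabilise positive charge building at C4 in the transition state and to favour the product somewhat by conjugating with the new alkene, though it worried that the ring and the large phosphine kept that alkene from lying snugly in the metal plane. Because breaking even a weakened carbon-hydrogen bond tends to leave a hydride-alkene complex slightly above the held alkyl, it settled on a mildly uphill step. It placed the saddle point late, with Pd6-H4 almost a full hydride bond and C4-H4 clearly stretched but not completely broken.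

OrbMol v2 was fitted to ωB97M-V/def2-TZVPD, and a small network trained at this level on like steps corrected the electronic energies. Now we put the numbers up beside those reasons. Numbers mean gas-phase electronic energy, measured from the starting form, unless noted. We read off an activation barrier of 1.5 kcal/mol in electronic energy. The barrier is that of one starting conformer. How does the forecast stand against that? The forecast of 5.0 kcal/mol for the barrier in electronic energy came out 3.5 kcal/mol too high. The end lies 4.1 kcal/mol below the start in electronic energy. The forecast of 2.5 kcal/mol for the end minus the start in electronic energy ended up 6.6 kcal/mol too high. The board also carries a free energy barrier of 1.3 kcal/mol at 298 K and one atmosphere (low modes after Grimme). The free energy of the step at 298 K comes to -3.7 kcal/mol. Thermal terms come from the uncorrected potential. We add margin notes next to these entries. One barrier of the step, forward or back, is near the error of the method. The electronic energies contain no zero-point energy, while a hydrogen moves in this step.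

How far has H4 left C4 in the transition state? Before the step C4-H4 is 1.22 Å, at the transition state 1.61 Å. The guess for C4-H4 at the saddle, 1.42 Å, turned out 0.19 Å too short. And how far along is its hold on the metal? Pd6-H4 moves from 1.55 Å in the transition structure to 1.53 Å after the step. For Pd6-H4 at the transition state the forecast was 1.60 Å, 0.05 Å too long. What does the frame around the moving hydrogen do meanwhile? Pd6-C4 is 2.31 Å before the step and 2.27 Å at the saddle point. Pd6-C5 stands at 2.14 Å at the transition state, against 2.01 Å before the step and 2.33 Å after the step. At the saddle point C5-C4 comes to 1.41 Å; it is 1.48 Å before the step and 1.36 Å after the step. Pd6-P3 moves from 2.38 Å before the step to 2.31 Å in the transition state and to 2.24 Å after the step. At the saddle point Pd6-Br2 measures 2.52 Å; it is 2.48 Å before the step and 2.55 Å after the step. This is one step of the cycle, from a complex treated as already formed.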